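What has to happen in `C[N+:8](C)([O-:7])[CH2:3]/[CH:1]=[CH:9]/c1cccnc1>>C[N:8](C)[O:7][C@H:9](c1cccnc1)[CH:1]=[CH2:3]` when C9-O7 is made and C3-N8 is broken?

The step drawn here, read from left to right, is a [2,3]-Meisenheimer rearrangement of an allylic amine oxide.

Let us take the reactant first. N8 is a quaternary nitrogen with a formal positive charge, and it carries two methyl groups, O7 and the methylene carbon C3. O7 has a formal negative charge, and nothing else is bonded to it. C3 is bonded to C1, and C1 is joined by a trans double bond to C9. C9 bears one hydrogen and a pyridine ring, attached through the ring carbon meta to the ring nitrogen. In the step, C9-O7 forms at one end of the chain and C3-N8 breaks at the other. Between these two ends, C1-C3 rises to a double bond and C9-C1 drops to a single bond. The product carries no formal charges: C3 is the terminal methylene of a vinyl group, and C9 is a stereocentre bearing a hydrogen, the pyridine ring, O7 and that vinyl group.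

The two barriers told here count from the reactant at its lowest located minimum; in this class one molecule passes through the saddle point; all at B3LYP-D3(BJ)/def2-SVP in the gas phase, the geometries and harmonic frequencies too. At absolute zero the vibrations still hold energy, the zero-point energy; its change up to the saddle point corrects the electronic barrier. -1.7 kcal/mol: that is the correction of this step, whose barrier is 9.3 kcal/mol in electronic energy and 7.6 kcal/mol with zero-point energy. 91 steps counted for the class: a median correction of -1.5 kcal/mol, four in five between -1.9 kcal/mol and -0.9 kcal/mol; this step's correction lies inside that range. The electronic barrier of a further step, lowered by 1.5 kcal/mol, estimates the barrier with zero-point energy; the margin, 0.6 kcal/mol, was enough for at least four in five counted steps. What the median correction gives here, 7.8 kcal/mol, misses the computed 7.6 kcal/mol by 0.2 kcal/mol: inside the margin. This step's electronic barrier is better taken from ωB97M-V/def2-TZVP, which on the same geometries gives 20.3 kcal/mol.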